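What barrier does the step `C[CH2:9][OH:4].FC(F)[C:6](c1ccncc1)=[O:2]>>C[CH:9]=[O:4].FC(F)[C@H:6](c1ccncc1)[OH:2]` face, and what does its transition state look like?

The forecaster pictured one cyclic arrangement of C9, H9, C6, O2, H4 and O4. In that arrangement H9 would move between the two carbons and H4 would move between the two oxygens. It reasoned that the transfer of H9 with its electron pair would be the hard part. The forecaster argued that no metal or acid would be there to polarize the carbonyl group. It expected the alcohol to lose its proton during that same transfer, and it expected charge separation to push the barrier up. The forecaster reasoned that the difluoromethyl group would pull electron density from C6. It expected the pyridyl ring to do the same through conjugation. The methyl group on C9 should make H9 easier to give up. It judged that these groups would make the carbonyl compound a better acceptor than a plain dialkyl one, but that the climb would remain hard. The forecaster reasoned that O2 and O4 would be similar in basicity. It expected H4 near the middle of the oxygen-oxygen axis and slightly closer to O4. It reasoned that the proton would trail H9. The forecaster concluded that the transition state should be central overall.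

The step drawn here, read from left to right, is an uncatalysed transfer of two hydrogens from an alcohol to a carbonyl group.

Partner A is `C[CH2:9][OH:4]`, which bears O4, H9, H4 and C9, and partner B is `[O:2]=[C:6](c1ccncc1)C(F)F`, which bears O2 and C6. C6 carries the difluoromethyl group, the pyridine ring and the carbonyl oxygen O2. C9 carries the methyl group and the hydroxyl oxygen O4, with H9 on C9 and H4 on O4. As drawn, H9-C9 and O4-H4 break, and H9-C6 and H4-O2 form. C9-O4 rises to a double bond, and C6-O2 drops to a single bond.

Now the energies. Here the level is ωB97M-V/def2-TZVP//B3LYP-D3(BJ)/def2-SVP in the gas phase, energies are told in electronic energy and a barrier is measured from the complex of the two partners, save where something else is named. The balance of the step is a reaction energy that comes to -7.2 kcal/mol in electronic energy between the minima at the two ends of the path at ωB97M-V/def2-TZVP//B3LYP-D3(BJ)/def2-SVP in the gas phase. The cost of reshaping the two molecules comes next: the electronic distortion energy of partner A at B3LYP-D3(BJ)/def2-SVP in the gas phase, 44.5 kcal/mol, is larger than that of partner B, 14.8 kcal/mol. The 44.5 kcal/mol of electronic energy to distort partner A, the 14.8 kcal/mol of electronic energy to distort partner B and the electronic interaction energy of -42.4 kcal/mol between them add up to the barrier of 16.9 kcal/mol in electronic energy above the separated molecules at B3LYP-D3(BJ)/def2-SVP in the gas phase. The height that the question asks for is a barrier of 32.3 kcal/mol in electronic energy above the complex of the two partners at ωB97M-V/def2-TZVP//B3LYP-D3(BJ)/def2-SVP in the gas phase. The blind forecast of 35.0 kcal/mol for the barrier in electronic energy above the complex of the two partners at ωB97M-V/def2-TZVP//B3LYP-D3(BJ)/def2-SVP in the gas phase turned out 2.7 kcal/mol too high.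

Now the geometry and the bonding. Charges are IAO charges and bond orders are Wiberg bond orders in the IAO basis, at B3LYP-D3(BJ)/def2-SVP. The proton H4 starts on O4 with an O4-H4 distance of 0.97 Å at the reactant end of the path. The optimised saddle point has an O4-H4 distance of 1.16 Å at the transition state. The forecast of 1.18 Å for O4-H4 turned out 0.02 Å too long, which counts as a hit.

On the receiving oxygen, the path ends with an H4-O2 distance of 0.98 Å at the product end of the path, and the saddle point has an H4-O2 distance of 1.23 Å at the transition state. The forecast of 1.22 Å for H4-O2 turned out 0.01 Å too short, which counts as a hit.

On the carbon side, the saddle point has an H9-C9 distance of 1.35 Å and an H9-C6 distance of 1.33 Å. The two bonds that break compare directly: the bond order of H9-C9 at the transition state, 0.44, and that of O4-H4, 0.47, are about the same. The two bonds that form compare as well: the bond order of H9-C6 at the transition state, 0.46, is larger than that of H4-O2, 0.40. The carbon-oxygen bonds of the two partners show C9-O4 with a bond order of 1.30 at the transition state and C6-O2 with a bond order of 1.29.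

What remains is the look of the transition state. The path has a single stage, and along the path H9-C9 and O4-H4 change together. How far has each bond come? H9-C6 has made 51% of its change in bond order at the transition state, and H9-C9 has made 53% of its change in bond order. H4-O2 has made 47% of its change in bond order, and O4-H4 has made 47% of its change in bond order. On average the four forming and breaking bonds stand at 49% of their change in bond order, and the calculation gives a synchronicity of 0.97 at the transition state. The blind forecast that the transition state would be central holds: this is a central transition state.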